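Question: for the one-step fragmentation `C[CH2:9][C@@H:5](C)[C@H:1](N)[CH:6]=O>>C/[CH:5]=[CH:1]/N.C[CH2:9][CH:6]=O`, what did a forecast made from the structures alone say about the barrier, the lengths of the changing bonds and the position of the transition state, and what does the calculation give for each item?

The forecaster could see the drawn structures, the list of bonds that change, the method and the medium. It could see no energy, no length and no bond order. The reactant `C[CH2:9][C@@H:5](C)[C@H:1](N)[CH:6]=O` carries an amino group and a formyl group on C1, and C1 is joined to C5, which bears a methyl group and the ethyl group that begins at C9. In the products the formyl carbon C6 sits on C9, giving `C[CH2:9][CH:6]=O`, and the remainder is `C/[CH:5]=[CH:1]/N`. Reading the structures, C1-C6 breaks and C5-C9 breaks. The bond C9-C6 forms, and C1-C5 rises to a double bond. The reacting atoms C1, C5, C9 and C6 make a ring of four atoms at the transition state.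

The forecaster reasoned that such a four-centre exchange of two carbon-carbon bonds should be costly, since it saw no acid, base or pericyclic help. The forecaster thought that the trigonal formyl carbon could keep partial bonding to both C1 and C9 while it moves, and that this should ease the shift compared with an alkyl group. It reasoned that the amino group on C1 would support the developing double bond and would steady C1 while the formyl group departs. From this balance a very high barrier was expected. For the geometry, the forecaster pictured the ring as stretched roughly evenly, so that the departing bond and the incoming bond at C6 should have equal, strongly elongated lengths. The forecaster argued that bond making and bond breaking would be nearly balanced, so that the saddle point should lie in the middle of the path.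

Now the answer from the calculation, beginning with geometry. The new bond comes out as C9-C6 at 1.93 Å at the transition state, against C9-C6 at 1.51 Å at the product end of the path. The blind forecast of 2.20 Å for C9-C6 at the transition state came out 0.27 Å too long. The bond from C1 to the formyl carbon starts as C1-C6 at 1.52 Å at the reactant end of the path, and the optimised saddle point has C1-C6 at 1.64 Å at the transition state. On this second distance, the forecast of 2.20 Å for C1-C6 came out 0.56 Å too long. The third bond of the ring goes from C5-C9 at 1.54 Å at the reactant end of the path to C5-C9 at 2.34 Å at the transition state.

How far has each bond changed at that point? As a convention, the charges are IAO charges and the bond orders are of Wiberg's kind, in the IAO basis, at B3LYP-D3(BJ)/def2-SVP. In these terms C9-C6 has covered 55% of the way to its product bond order at the transition state, while C1-C6 has covered 24% of the way to its product bond order. For the ethyl side, C5-C9 has covered 74% of the way to its product bond order. The ring bond that stays is found as C1-C5 with a bond order of 1.13. As for the sequence, along the path C1-C6 lags behind C5-C9, and along the path the bonds change in one stage. Over the set, the three forming and breaking bonds have made 51% of their change in bond order on average at the transition state. Regarding position, the blind forecast that the transition state would be central holds: the saddle point is central.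

The energy remains. For the convention, energies are given in electronic energy at ωB97M-V/def2-TZVP//B3LYP-D3(BJ)/def2-SVP in the gas phase, unless something else is named, and a barrier is counted from the minimum at the reactant end of the path. The products' side of the path corresponds to a reaction energy in electronic energy between the minima at the two ends of the path at ωB97M-V/def2-TZVP//B3LYP-D3(BJ)/def2-SVP in the gas phase that comes to 14.0 kcal/mol. The climb to the four-membered saddle point is an 84.1 kcal/mol barrier in electronic energy above the minimum at the reactant end of the path at ωB97M-V/def2-TZVP//B3LYP-D3(BJ)/def2-SVP in the gas phase. The blind forecast of 65.0 kcal/mol for the barrier in electronic energy above the minimum at the reactant end of the path at ωB97M-V/def2-TZVP//B3LYP-D3(BJ)/def2-SVP in the gas phase came out 19.1 kcal/mol too low.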